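Student: When someone quotes the barrier of this cycloaddition, which number do they mean?

Tutor: Let us begin with the two molecules as drawn. The diene `CO[C:2]1=[CH:5][CH:7]=[CH:9]C1` is a five-membered ring whose four diene carbons are C2, C5, C7 and C9. C2 carries the methoxy group, and C9 carries only hydrogen. The alkene `[CH2:8]=[C:6](C#N)C#N` has two cyano groups on C6, and C8 is a bare methylene end. In the product `CO[C@:2]12[CH:5]=[CH:7][C@H:9](C1)[C:6](C#N)(C#N)[CH2:8]2` C2-C8 forms and C9-C6 forms. C5-C7 rises to a double bond, while C2-C5, C7-C9 and C8-C6 each drop to a single bond. At the transition state the reacting atoms form a ring of six atoms.

A forecaster who saw only these structures reasoned that the ring keeps the diene ready to add, so that no conformational cost should come before the addition. It reasoned that the methoxy group pushes electron density into the diene and that the cyano groups pull it out of the alkene. From this pairing it expected a barrier under that of a cyclopentadiene addition without such groups. For the reaction energy the forecaster thought of two pi bonds traded for two sigma bonds, and it expected the substituents to change that balance hardly at all.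

Now a convention is needed: unless something else is named, an energy here is an electronic energy at ωB97M-V/def2-TZVP on geometries from B3LYP-D3(BJ)/def2-SVP in the gas phase, and a barrier is counted from the separated molecules. For this saddle point the calculation gives a barrier in electronic energy above the separated molecules at ωB97M-V/def2-TZVP//B3LYP-D3(BJ)/def2-SVP in the gas phase that comes to 8.8 kcal/mol. On that count, the blind forecast of 9.0 kcal/mol for the barrier in electronic energy above the separated molecules at ωB97M-V/def2-TZVP//B3LYP-D3(BJ)/def2-SVP in the gas phase lies 0.2 kcal/mol over the calculated value and counts as a hit. The product side comes with a -28.8 kcal/mol reaction energy in electronic energy between the separate, relaxed molecules of the two sides at ωB97M-V/def2-TZVP//B3LYP-D3(BJ)/def2-SVP in the gas phase. The blind forecast of -36.0 kcal/mol for the reaction energy in electronic energy between the separate, relaxed molecules of the two sides at ωB97M-V/def2-TZVP//B3LYP-D3(BJ)/def2-SVP in the gas phase lies 7.2 kcal/mol under the calculated value.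

The next question is from where one counts. The two partners form a complex on the way to the saddle point, and from there the same saddle point has a barrier in electronic energy above the complex of the two partners at ωB97M-V/def2-TZVP//B3LYP-D3(BJ)/def2-SVP in the gas phase that comes to 15.4 kcal/mol. At the level of the geometries themselves, counted from the complex of the two partners the barrier in electronic energy at B3LYP-D3(BJ)/def2-SVP in the gas phase is 9.2 kcal/mol higher than counted from the separated molecules. Keep basis-set superposition in mind: with a double-zeta basis, partners that sit close use each other's basis functions, so the complex and the saddle point both come out a few kcal/mol too low relative to the separated molecules.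

Then the level of theory can be changed while the geometries stay: with the saddle point and the minima on both sides kept as optimised at B3LYP-D3(BJ)/def2-SVP, the barrier in electronic energy above the separated molecules in the gas phase comes to 3.7 kcal/mol at B3LYP-D3(BJ)/def2-SVP, 5.1 kcal/mol at M06-2X/6-31G(d), 10.2 kcal/mol at ωB97X-D/def2-TZVP and 8.8 kcal/mol at ωB97M-V/def2-TZVP. Seen as a shift, set against B3LYP-D3(BJ)/def2-SVP, M06-2X/6-31G(d)//B3LYP-D3(BJ)/def2-SVP raises the barrier, counted from the separated molecules, by 1.4 kcal/mol, both in electronic energy in the gas phase. Likewise, set against B3LYP-D3(BJ)/def2-SVP, ωB97X-D/def2-TZVP//B3LYP-D3(BJ)/def2-SVP raises the barrier, counted from the separated molecules, by 6.5 kcal/mol, both in electronic energy in the gas phase.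

The medium comes at the end. For acetonitrile, going from the gas phase to a conductor-like polarizable continuum model of acetonitrile at B3LYP-D3(BJ)/def2-SVP, in electronic energy, lowers the barrier, counted from the separated molecules, by 1.4 kcal/mol, whereas going from the gas phase to the SMD (solvation model based on density) continuum model of acetonitrile at B3LYP-D3(BJ)/def2-SVP, in electronic energy, moves the barrier, counted from the separated molecules, by 0.9 kcal/mol, which counts as about the same. For toluene, going from the gas phase to a conductor-like polarizable continuum model of toluene at B3LYP-D3(BJ)/def2-SVP, in electronic energy, moves the barrier, counted from the separated molecules, by 0.8 kcal/mol, which counts as about the same, and going from the gas phase to the SMD (solvation model based on density) continuum model of toluene at B3LYP-D3(BJ)/def2-SVP, in electronic energy, moves the barrier, counted from the separated molecules, by 0.2 kcal/mol, which counts as about the same.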